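`C=C[C:5]#[N+:7][O-:6].COC[C:2]#[N:8]`

The two reactions differ in one group, the substituent on C2 of the cyano partner: a methoxymethyl group in one member, an oxazol-2-yl group in the other. The methoxymethyl member is drawn as `C=C[C:5]#[N+:7][O-:6].COC[C:2]#[N:8]>>C=C[c:5]1[n:7][o:6][c:2](COC)[n:8]1`, and the oxazol-2-yl member as `C=C[C:5]#[N+:7][O-:6].c1coc([C:2]#[N:8])n1>>C=C[c:5]1[n:7][o:6][c:2](-c2ncco2)[n:8]1`. The other reactant, `C=C[C:5]#[N+:7][O-:6]`, is common to both, with a vinyl group on C5 and the chain C5, N7, O6. In each member C5-N8 forms and O6-C2 forms, and a five-membered ring closes over C5, N7, O6, C2 and N8. The varied group sits directly on C2, an atom that gains a bond in this step. The methoxymethyl group is attached there through a methylene carbon, the oxazol-2-yl group through the ring carbon between the oxygen and the nitrogen of its own ring. What does this exchange on C2 do to the barrier? And what happens at the atoms that make the new bonds?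

What follows is electronic energy at ωB97M-V/def2-TZVP on geometries from B3LYP-D3(BJ)/def2-SVP in the gas phase wherever nothing else is named, with each barrier counted from the separated molecules. In the calculation, going from the oxazol-2-yl member to the methoxymethyl member lowers the barrier in electronic energy above the separated molecules at ωB97M-V/def2-TZVP//B3LYP-D3(BJ)/def2-SVP in the gas phase by 1.7 kcal/mol, from 12.3 kcal/mol to 10.6 kcal/mol.

Next come the two transition states, each with its ring of five reacting atoms. Charges are IAO charges and bond orders are Wiberg bond orders in the IAO basis, at B3LYP-D3(BJ)/def2-SVP. Where along the path does each saddle point stand? The transition state is early in both members. How far have C5-N8 and O6-C2 come in each member, how evenly do they change, and what charges sit on the two carbons? The two members are about the same in the mean share of their change in bond order that the two forming bonds have made, the charge on C5, the charge on C2 and the synchronicity, all at the transition state.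

The varied group sits on C2, and the atom arriving at C2 is O6. What charge does O6 carry at each saddle point? The charge on O6 at the transition state of the oxazol-2-yl member, -0.33 e, is more positive than that at the transition state of the methoxymethyl member, -0.36 e. N8 stays bonded to C2 and receives the new bond to C5. What charge does N8 carry? The charge on N8 at the transition state of the methoxymethyl member, -0.26 e, is more negative than that at the transition state of the oxazol-2-yl member, -0.23 e.

The step ends at the closed ring, `C=Cc1noc(COC)n1` in the methoxymethyl member and `C=Cc1noc(-c2ncco2)n1` in the oxazol-2-yl member. What energy separates each product from its reactants? The reaction energy in electronic energy between the separate, relaxed molecules of the two sides at ωB97M-V/def2-TZVP//B3LYP-D3(BJ)/def2-SVP in the gas phase for the methoxymethyl member, -59.9 kcal/mol, is higher than that for the oxazol-2-yl member, -62.5 kcal/mol. For the barriers from the geometry calculation itself, the barrier in electronic energy above the separated molecules at B3LYP-D3(BJ)/def2-SVP in the gas phase for the methoxymethyl member, 7.3 kcal/mol, is lower than that for the oxazol-2-yl member, 9.1 kcal/mol.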